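`[CH2:3]=[N+:6]=[N-:4].FC(F)(F)[N:2]=[CH2:8]`

Which bonds have to be made and broken here? Look for C3-C8 and N4-N2 in the reaction as drawn, `[CH2:3]=[N+:6]=[N-:4].FC(F)(F)[N:2]=[CH2:8]>>FC(F)(F)[N:2]1[N:4]=[N:6][CH2:3][CH2:8]1`. The step drawn here, read from left to right, is a 1,3-dipolar cycloaddition of a diazo compound to an imine. What stands on the left? The diazo compound `[CH2:3]=[N+:6]=[N-:4]` has a methylene carbon, C3, double-bonded to N6, which carries the positive formal charge, and N6 is joined to the terminal N4, which carries the negative one. Its partner is the imine `[CH2:8]=[N:2]C(F)(F)F`, where the methylene carbon C8 is double-bonded to N2, and N2 bears the trifluoromethyl group. And on the right? You have one neutral five-membered ring, `FC(F)(F)[N:2]1[CH2:8][CH2:3][N:6]=[N:4]1`, running N2, N4, N6, C3, C8 and back to N2. Which bonds are new? C3-C8 forms between the two methylene carbons, and N4-N2 forms between the two molecules' nitrogens. What is gone? C3-N6 drops to a single bond, and C8-N2 drops to a single bond.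

By reaction energy is meant the difference between the separate, relaxed molecules of the two sides; only the level of the energy changes: the geometries are those of B3LYP-D3(BJ)/def2-SVP; all energies are electronic energies in the gas phase. This step's reaction energy reads -26.5 kcal/mol at M06-2X/def2-TZVP and -29.2 kcal/mol at ωB97M-V/def2-TZVP, a shift of -2.7 kcal/mol. In this class, with 68 steps counted, the median shift is -3.7 kcal/mol and eight of ten fall between -4.2 kcal/mol and -2.9 kcal/mol; this step is among those counted and lies over that span. Given a further step of the class, take 3.7 kcal/mol off the value at M06-2X/def2-TZVP, and the result estimates its reaction energy at ωB97M-V/def2-TZVP, usually to within 0.8 kcal/mol, that span's farthest reach from its median; what the margin covers is the shift's spread among the counted steps, not the error of either level. Applied to this step, the rule turns -26.5 kcal/mol into -30.2 kcal/mol (less 3.7 kcal/mol); at ωB97M-V/def2-TZVP the calculation gives -29.2 kcal/mol, a gap of 1.0 kcal/mol, outside the margin.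

How often such an estimate holds was counted on some computed cases of the class; for further cases it may hold less often.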